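Notes to self, azide plus alkyne. Start with what is drawn. One partner is `Clc1ccc([N:8]=[N+:1]=[N-:4])cc1`: a chain of three nitrogens with the para-chlorophenyl ring on N8, N1 in the middle with the formal plus charge, and N4 at the free end with the formal minus charge. The other partner is `CO[C:3]#[C:2]C`: a triple bond between C2 and C3, with a methoxy group on C3 and a methyl group on C2. The reacting ends all differ. N8 carries the aryl ring, N4 carries no substituent, C3 carries oxygen and C2 carries carbon.

The two ends of the azide, N8 and N4, each need one alkyne carbon, and there are two ways to pair them. One pairing is drawn as `Clc1ccc([N:8]=[N+:1]=[N-:4])cc1.CO[C:3]#[C:2]C>>CO[c:3]1[n:4][n:1][n:8](-c2ccc(Cl)cc2)[c:2]1C`. Here N8-C2 forms and N4-C3 forms, with the methoxy-bearing carbon at the terminal nitrogen. The other pairing is drawn as `Clc1ccc([N:8]=[N+:1]=[N-:4])cc1.CO[C:3]#[C:2]C>>CO[c:3]1[n:8](-c2ccc(Cl)cc2)[n:1][n:4][c:2]1C`. Here N8-C3 forms and N4-C2 forms, with the methoxy-bearing carbon at the substituted nitrogen. In both pairings two bonds form, and N1 takes no new bond. The products are `COc1nnn(-c2ccc(Cl)cc2)c1C` and `COc1c(C)nnn1-c1ccc(Cl)cc1`, each a ring of five atoms, three nitrogens and two carbons.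

What to expect from the structures alone? The forecaster reasoned that the methoxy group would push electron density through the triple bond onto C2 and that C3 would be the electrophilic end. It thought that the accepting orbital of the azide would have its larger lobe on N4. The forecaster expected that C2 would bond to N4 and that this bond would lead. It reasoned that positive character on C3 would be stabilized by the methoxy oxygen. The forecaster mistook closing N8 to C3 for a mismatch, though it pairs the azide's nucleophilic end with the alkyne's electrophilic end, and judged that this late bond would cost little. It argued that the rival pairing would force the leading bond onto the smaller lobe at N8. The forecaster expected that the methoxy-bearing carbon at substituted nitrogen path would lie below the other by a clear gap.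

Unless something else is named, barriers are counted from the separated molecules and given in electronic energy, in the gas phase, at ωB97M-V/def2-TZVP//B3LYP-D3(BJ)/def2-SVP. On the pair of barriers, the blind forecast that the methoxy-bearing carbon at substituted nitrogen path would have the lower barrier holds: the barrier in electronic energy above the separated molecules at ωB97M-V/def2-TZVP//B3LYP-D3(BJ)/def2-SVP in the gas phase on the methoxy-bearing carbon at substituted nitrogen path, 19.4 kcal/mol, is lower than that on the methoxy-bearing carbon at terminal nitrogen path, 22.8 kcal/mol. The blind forecast of 2.5 kcal/mol for the gap by which the methoxy-bearing carbon at substituted nitrogen path would lie below the other, both barriers taken in electronic energy above the separated molecules at ωB97M-V/def2-TZVP//B3LYP-D3(BJ)/def2-SVP in the gas phase, came out 0.9 kcal/mol too small, which counts as a hit.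

Now the saddle points, one path at a time: how far apart are the reacting atoms? By bond order is meant the Wiberg bond order in the IAO basis, at B3LYP-D3(BJ)/def2-SVP. Take N8 with C2 and N4 with C3 now: N8-C2 at the transition state of the methoxy-bearing carbon at terminal nitrogen path, 2.33 Å, is longer than N4-C3, 2.18 Å. Over to N8 with C3 and N4 with C2: N8-C3 at the transition state of the methoxy-bearing carbon at substituted nitrogen path, 2.20 Å, and N4-C2, 2.21 Å, are about the same. In bond order on this same path, N4-C2 and N8-C3 are about equally far along at the transition state of the methoxy-bearing carbon at substituted nitrogen path. The transition state on this path has its reacting atoms in a ring of five atoms.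

With both geometries in hand, back to the fork. The methoxy-bearing carbon at substituted nitrogen path is favoured over the methoxy-bearing carbon at terminal nitrogen path, of the paths computed. As for the gap, the barrier in electronic energy above the separated molecules at ωB97M-V/def2-TZVP//B3LYP-D3(BJ)/def2-SVP in the gas phase of the methoxy-bearing carbon at substituted nitrogen path lies 3.4 kcal/mol below that of the methoxy-bearing carbon at terminal nitrogen path.

What sets the two saddle points apart? First the balance between the two forming bonds: the synchronicity at the transition state of the methoxy-bearing carbon at terminal nitrogen path, 0.91, is smaller than that at the transition state of the methoxy-bearing carbon at substituted nitrogen path, 0.99. Then the overall progress: the mean share of their change in bond order that the two forming bonds have made at the transition state of the methoxy-bearing carbon at terminal nitrogen path, 20%, and that at the transition state of the methoxy-bearing carbon at substituted nitrogen path, 20%, are about the same. On position along the path, the transition state is early in both paths.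

The products come next. For the two ring isomers, the reaction energy in electronic energy between the separate, relaxed molecules of the two sides at ωB97M-V/def2-TZVP//B3LYP-D3(BJ)/def2-SVP in the gas phase on the methoxy-bearing carbon at terminal nitrogen path, -79.9 kcal/mol, is lower than that on the methoxy-bearing carbon at substituted nitrogen path, -76.0 kcal/mol. For a second reading of the two barriers, the barrier in electronic energy above the separated molecules at B3LYP-D3(BJ)/def2-SVP in the gas phase on the methoxy-bearing carbon at substituted nitrogen path, 13.6 kcal/mol, is lower than that on the methoxy-bearing carbon at terminal nitrogen path, 15.9 kcal/mol.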